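`[N-:7]=[N+:3]=[O:1].O=C(OCc1ccccc1)[CH:4]=[CH2:6]`

Ester group right on C4 in `[N-:7]=[N+:3]=[O:1].O=C(OCc1ccccc1)[CH:4]=[CH2:6]>>O=C(OCc1ccccc1)[C@H:4]1[N:7]=[N:3][O:1][CH2:6]1`: C4 is the inner alkene carbon, bearing one hydrogen and the carbonyl carbon of that ester, and the ester's single-bonded oxygen carries a benzyl group. C6, the other alkene carbon, is a bare methylene end with two hydrogens. This partner is benzyl acrylate. The second molecule is nitrous oxide, a chain of three atoms with N3 in the middle, N7 at one end and O1 at the other. N3 is double-bonded to both neighbours and has a formal positive charge, N7 has a formal negative charge, and O1 has none. Neither end of the chain carries a substituent.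

The two molecules join end to end. The oxygen end goes to the methylene carbon, where O1-C6 forms, and the nitrogen end goes to the ester-bearing carbon, where N7-C4 forms. In the same step C6-C4 drops to a single bond, and O1-N3 drops to a single bond. The new ring has five atoms and no formal charges, with N7 now on C4 and O1 now on C6.

A card (the numbers of one class's reactions, counted together) of this reaction's class rests on 33 reactions that we have computed ourselves; each is, as drawn, a 1,3-dipolar cycloaddition of nitrous oxide to an alkene; they all pair nitrous oxide with N-allylmaleimide, or a monosubstituted or 1,1-disubstituted alkene; where a reaction has more than one path, the card counts the one that bonds the substituted carbon of the alkene to the nitrogen end of the dipole. At ωB97M-V/def2-TZVP//B3LYP-D3(BJ)/def2-SVP in the gas phase, all energies are electronic; a barrier counts from the separated molecules. 28.8 kcal/mol is the card's median barrier, and 27.2 kcal/mol to 31.8 kcal/mol holds eight of ten of its barriers. On its own members, one left out at a time, the card's estimate errs by 1.6 kcal/mol on the mean and stays within two kcal/mol for 73% of them. Left out in its turn, this reaction is given 28.8 kcal/mol. Computed for this reaction itself, the barrier is 27.7 kcal/mol. Among the card's barriers this one lies inside the span that holds eight of ten. At 1.1 kcal/mol too high, the estimate's miss is smaller than the card's mean error of 1.6 kcal/mol. At the saddle point, for O1-C6 the card's middle eight tenths run from 1.97 Å to 2.07 Å, the card's estimate is 2.02 Å, the calculated length 1.98 Å; for N7-C4 the card's middle eight tenths run from 2.02 Å to 2.07 Å, the card's estimate is 2.05 Å, the calculated length 2.06 Å.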